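`[CH:5]#[N+:6][CH2-:1].C[C:9](C=O)=[CH2:3]`

Let me start with the bonds. C5-C9 forms. C1-C3 forms. Those are the only two new bonds, and no bond is marked as breaking outright. I write the two molecules down so that I know what I hold. One is `[CH:5]#[N+:6][CH2-:1]`, a chain of three heavy atoms with a formal positive charge on N6 and a formal negative charge on C1. The other is `C[C:9](C=O)=[CH2:3]`, an alkene in which C9 carries a methyl group and an aldehyde group while C3 is a plain methylene end. The product is `C[C@@:9]1(C=O)[CH:5]=[N:6][CH2:1][CH2:3]1`.

I check the ring. C9 to C5, C5 to N6, N6 to C1, C1 to C3, C3 back to C9. Five atoms, so a five-membered ring as drawn. C9-C3 drops to a single bond. C5 and N6 go from a triple bond to a double bond in the product, and the formal charges are gone. C9 ends up with four carbon neighbours. Good, the bookkeeping closes.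

Now my questions. Where on the path does the transition state lie? How high is it? How long are C5-C9 and C1-C3 at that place, and what are their bond orders? What do the same two contacts look like when I am deep in the product half of the path? And does the path have one stage or several?

I need conventions before I touch any number. For the energies, barriers are counted from the complex of the two partners; unless something else is named they are given in electronic energy, in the gas phase, at B3LYP-D3(BJ)/def2-SVP. For the bonding, the bond orders are of Wiberg's kind, in the IAO basis.

I take the shape of the path as my starting question. In the calculation, the path runs in one stage. That leaves me one saddle point to locate. At the optimised saddle point, the aldehyde's carbonyl group is s-trans to the reacting C9-C3 double bond. As for its place, the transition state comes at 27% of the stretch of the path in which the bonds change. I commit to that spot and look at the two carbon-carbon contacts there, C5 against C9 and C1 against C3. At the top, 27% into the stretch of the path in which the bonds change, the electronic energy at B3LYP-D3(BJ)/def2-SVP in the gas phase stands at 5.3 kcal/mol above the complex of the two partners; C5-C9 is 2.54 Å long (bond order 0.16), C1-C3 is 2.37 Å long (0.28). On the matter of position, judged by how far the bond changes have come, the transition state is early.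

The height is next. The climb comes out as a 5.3 kcal/mol barrier in electronic energy above the complex of the two partners at B3LYP-D3(BJ)/def2-SVP in the gas phase. On the same geometry, a second treatment of the energy yields a 7.1 kcal/mol barrier in electronic energy above the complex of the two partners at ωB97M-V/def2-TZVP//B3LYP-D3(BJ)/def2-SVP in the gas phase.

Now I move on past the top. Each new bond has its own midpoint, and I want both. For the contact at the substituted alkene carbon, C5-C9 is half changed at 59% of the stretch of the path in which the bonds change. For the contact at the methylene end, C1-C3 is half changed at 42% of that stretch.

One place remains to inspect, on the product side of both midpoints. What I want to see there is the energy relative to my zero, and again the two lengths and the two bond orders, read side by side with the ring in mind. Computed there, 75% into the stretch of the path in which the bonds change, the electronic energy at B3LYP-D3(BJ)/def2-SVP in the gas phase stands at 28.1 kcal/mol below the complex of the two partners; C5-C9 is 2.06 Å long (bond order 0.63), C1-C3 is 1.73 Å long (0.90).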